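Question: for the rearrangement `C[N:1](C)[C@@H:9](C)[N:2](O)[OH:8]>>C[N:1](C)[N:2](O)[C@@H:9](C)[OH:8]`, what would one forecast from the structures alone for the barrier, for the place of the transition state and for the lengths of C9-O8 and C9-N1 there, and what does the calculation give?

The forecaster thought at once of a group exchange on four centres. It reasoned that two single bonds have to break and two have to form within one small ring of reacting atoms. The drawn structures show what changes. In the reactant `C[C@H:9]([N:1](C)C)[N:2](O)[OH:8]` the dimethylamino nitrogen N1 is bonded to C9, and C9 is bonded to N2, which bears two hydroxyl groups, one of them with O8. In the product `C[C@@H:9]([OH:8])[N:2](O)[N:1](C)C` N1 is bonded to N2 and O8 is bonded to C9. So N2-N1 forms, C9-O8 forms, C9-N1 breaks and N2-O8 breaks, and the reacting atoms N1, C9, N2 and O8 make up a ring of four atoms at the transition state.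

The forecaster reasoned that the lone pair on N1 could begin to bond to N2. It expected hydroxide character to build up on O8. It argued that the lone pair on N2 could stabilise positive charge at C9, and it pictured a polarised transition state in which O8 would close onto that carbon. Even with this help the forecaster judged a four-membered exchange of two single bonds to be unfavourable in geometry and in orbitals, so it expected the barrier to be high. The forecaster thought that the bonds made would be worth more than the bonds given up, so the product should lie below the reactant. That should pull the transition state toward the reactant side, but the forecaster concluded that the cramped ring would keep it central. For the lengths it expected C9-N1 to be clearly stretched, and it expected C9-O8 to stand at a distance of partial bonding.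

Now the calculation, geometry before energy. The saddle point shows N2-N1 at 1.84 Å and C9-O8 at 2.10 Å and C9-N1 at 1.71 Å and N2-O8 at 2.28 Å at the transition state. On what the next numbers mean: the charges are IAO charges and the bond orders are of Wiberg's kind, in the IAO basis, at B3LYP-D3(BJ)/def2-SVP on the data set's geometries. The two forming bonds come out as N2-N1 with a bond order of 0.54 at the transition state and C9-O8 with a bond order of 0.25. The two breaking bonds come out as C9-N1 with a bond order of 0.59 and N2-O8 with a bond order of 0.22. On how far each has come: N2-O8 has made 81% of its change in bond order, and C9-O8 has made 24% of its change in bond order. For the other pair, N2-N1 has made 53% of its change in bond order, and C9-N1 has made 42% of its change in bond order. Over the whole ring, the four forming and breaking bonds have made 50% of their change in bond order on average. The calculation also gives a synchronicity of 0.77 at the transition state. The charge question concerns the oxygen and the carbon: the calculation gives O8 with a charge of -0.82 e at the transition state and C9 with a charge of 0.19 e. The two nitrogen atoms appear as N1 with a charge of -0.15 e and N2 with a charge of 0.02 e.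

The energies need their convention: the level is B3LYP-D3/TZVP in the gas phase and the energies are given in electronic energy, unless something else is named; a barrier is counted from the reactant as the data set optimised it on its own. Bond orders and charges are ours, at B3LYP-D3(BJ)/def2-SVP on the geometries of the RGD1 data set; the energies are that set's own, at B3LYP-D3/TZVP; the set assigned the saddle point to this reaction with a trained classifier, and it reports no path followed from it at a DFT level. For the forward step the calculation gives a barrier of 67.4 kcal/mol in electronic energy at B3LYP-D3/TZVP in the gas phase (above the reactant as the data set optimised it on its own). Between the two sides it gives a -17.7 kcal/mol reaction energy in electronic energy at B3LYP-D3/TZVP in the gas phase (between the molecules of the two sides, each as the data set optimised it on its own). For the way back it gives an 85.1 kcal/mol reverse barrier in electronic energy at B3LYP-D3/TZVP in the gas phase (above the product as the data set optimised it on its own).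

The verdicts come item by item. On the barrier: the blind forecast of 45.0 kcal/mol for the barrier in electronic energy at B3LYP-D3/TZVP in the gas phase (above the reactant as the data set optimised it on its own) came out 22.4 kcal/mol too low. On the place of the transition state: the blind forecast that the transition state would be central holds: the transition state is central. On the forming carbon-oxygen bond: the blind forecast of 1.95 Å for C9-O8 at the transition state came out 0.15 Å too short, which counts as a hit. On the breaking carbon-nitrogen bond: the forecast of 2.05 Å for C9-N1 came out 0.34 Å too long.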